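`COc1ccc([C:5]#[C:4][CH2:8][O:1][C:6](C)=[CH2:3])cc1`

Start with the ring of six reacting atoms at the saddle point: C3, C6, O1, C8, C4 and C5. Here is the reaction as drawn, with those labels on it: `COc1ccc([C:5]#[C:4][CH2:8][O:1][C:6](C)=[CH2:3])cc1>>COc1ccc([C:5]([CH2:3][C:6](C)=[O:1])=[C:4]=[CH2:8])cc1`. As drawn, from left to right, this step is a propargyl Claisen-type [3,3]-sigmatropic rearrangement to an allene.

What can you read off the drawing? On the left, O1 links C8, a methylene carbon, to C6. C6 carries a methyl group and a double bond to its methylene end, C3. C8 is joined to C4, and C4 is triple-bonded to C5, which bears the aryl ring with its methoxy group. Which bonds change? C3-C5 forms and O1-C8 breaks. C6-O1 rises to a double bond, C3-C6 drops to a single bond and C8-C4 rises to a double bond. C4-C5 is drawn triple on the left and double on the right. The right side has C8, C4 and C5 joined by two double bonds, and C3 hangs from C5.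

The saddle point and the minima on both sides were optimised at B3LYP-D3(BJ)/def2-SVP. Every other level in this case is a single point on those geometries. That leaves you two questions. How high is the barrier at each level? And how far does each number stand from the one at the geometry's own level?

One convention comes ahead of the numbers: energies are given in electronic energy at B3LYP-D3(BJ)/def2-SVP in the gas phase and a barrier is counted from the reactant at its lowest located minimum, unless something else is named. For this step, the geometry's own level gives a barrier that comes to 28.2 kcal/mol above the reactant at its lowest located minimum, in electronic energy at B3LYP-D3(BJ)/def2-SVP in the gas phase. What do the single points give? Take them one at a time. The first brings a barrier that comes to 30.1 kcal/mol above the reactant at its lowest located minimum, in electronic energy at B3LYP/6-31G(d)//B3LYP-D3(BJ)/def2-SVP in the gas phase. The second brings a barrier that comes to 27.0 kcal/mol above the reactant at its lowest located minimum, in electronic energy at B3LYP-D3(BJ)/def2-TZVP//B3LYP-D3(BJ)/def2-SVP in the gas phase. Now a change of functional and basis set: the calculation arrives at a barrier that comes to 33.4 kcal/mol above the reactant at its lowest located minimum, in electronic energy at M06-2X/6-311+G(d,p)//B3LYP-D3(BJ)/def2-SVP in the gas phase. The last single point gives a barrier that comes to 33.1 kcal/mol above the reactant at its lowest located minimum, in electronic energy at ωB97M-V/def2-TZVP//B3LYP-D3(BJ)/def2-SVP in the gas phase.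

And where does the step end? Keep the same order of levels. You start with a reaction energy of -24.5 kcal/mol between the reactant and the product, each at its lowest located minimum, in electronic energy at B3LYP-D3(BJ)/def2-SVP in the gas phase. Next stands a reaction energy of -21.2 kcal/mol between the reactant and the product, each at its lowest located minimum, in electronic energy at B3LYP/6-31G(d)//B3LYP-D3(BJ)/def2-SVP in the gas phase. Then you have a reaction energy of -23.6 kcal/mol between the reactant and the product, each at its lowest located minimum, in electronic energy at B3LYP-D3(BJ)/def2-TZVP//B3LYP-D3(BJ)/def2-SVP in the gas phase. After that comes a reaction energy of -22.1 kcal/mol between the reactant and the product, each at its lowest located minimum, in electronic energy at M06-2X/6-311+G(d,p)//B3LYP-D3(BJ)/def2-SVP in the gas phase. The final entry is a reaction energy of -23.3 kcal/mol between the reactant and the product, each at its lowest located minimum, in electronic energy at ωB97M-V/def2-TZVP//B3LYP-D3(BJ)/def2-SVP in the gas phase.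

Now return to the barrier and set each single point against the geometry's own level, again in the same order. Going from B3LYP-D3(BJ)/def2-SVP to B3LYP/6-31G(d)//B3LYP-D3(BJ)/def2-SVP, in electronic energy in the gas phase, raises the barrier, counted from the reactant at its lowest located minimum, by 1.9 kcal/mol. On to the next one: going from B3LYP-D3(BJ)/def2-SVP to B3LYP-D3(BJ)/def2-TZVP//B3LYP-D3(BJ)/def2-SVP, in electronic energy in the gas phase, lowers the barrier, counted from the reactant at its lowest located minimum, by 1.2 kcal/mol. What about the third? Going from B3LYP-D3(BJ)/def2-SVP to M06-2X/6-311+G(d,p)//B3LYP-D3(BJ)/def2-SVP, in electronic energy in the gas phase, raises the barrier, counted from the reactant at its lowest located minimum, by 5.2 kcal/mol. And the fourth? Going from B3LYP-D3(BJ)/def2-SVP to ωB97M-V/def2-TZVP//B3LYP-D3(BJ)/def2-SVP, in electronic energy in the gas phase, raises the barrier, counted from the reactant at its lowest located minimum, by 4.9 kcal/mol.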